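Start with the ring as drawn in `O[C@@H]1C[O:8][CH2:1]C1`. It is a saturated five-membered ring holding one oxygen, O8, and a hydroxyl group sits on a ring carbon that is joined neither to C1 nor to O8. C1 is a methylene carbon bonded directly to O8 on one side and to another ring methylene on the other. Its two hydrogens are H1a and H1b.

The step takes both of these hydrogens off the same carbon: `O[C@@H]1C[O:8][CH2:1]C1>>[H][H].O[C@@H]1C[O+:8]=[C-:1]C1`. C1-H1a breaks, C1-H1b breaks, and H1a-H1b forms, so the two atoms leave as a hydrogen molecule. What stays is `O[C@H]1C[C-:1]=[O+:8]C1`, drawn with a formal negative charge on C1 and a formal positive charge on O8, and here C1-O8 rises to a double bond. At the saddle point C1, H1a and H1b make up a three-membered ring of reacting atoms, while C1-O8 lies outside that ring.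

For a chemist reading such a result, two things are open. How high is the climb to this saddle point? And how far does the answer depend on the level chosen for the energy, when the structures stay those of B3LYP-D3(BJ)/def2-SVP?

A word on the bookkeeping comes in ahead of any energy: barriers are counted from the minimum at the reactant end of the path; unless something else is named they are given in electronic energy, in the gas phase, at B3LYP-D3(BJ)/def2-SVP.

The shifts are taken up in turn, one level per sentence. In electronic energy in the gas phase, the change from B3LYP-D3(BJ)/def2-SVP to M06-2X/def2-TZVP//B3LYP-D3(BJ)/def2-SVP raises the barrier, counted from the minimum at the reactant end of the path, by 6.7 kcal/mol. In electronic energy in the gas phase, the change from B3LYP-D3(BJ)/def2-SVP to ωB97M-V/def2-TZVP//B3LYP-D3(BJ)/def2-SVP raises the barrier, counted from the minimum at the reactant end of the path, by 3.8 kcal/mol.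

Now the barriers themselves, in the same order of levels: keeping the structures of the saddle point and of the minima on both sides as B3LYP-D3(BJ)/def2-SVP gave them, the barrier in electronic energy above the minimum at the reactant end of the path in the gas phase is 86.5 kcal/mol at B3LYP-D3(BJ)/def2-SVP, 93.1 kcal/mol at M06-2X/def2-TZVP and 90.2 kcal/mol at ωB97M-V/def2-TZVP.

That leaves the energy of the product pair against the starting ring. At the geometry's own level the calculation finds a 72.8 kcal/mol reaction energy in electronic energy between the minima at the two ends of the path at B3LYP-D3(BJ)/def2-SVP in the gas phase. The next level yields a 72.8 kcal/mol reaction energy in electronic energy between the minima at the two ends of the path at M06-2X/def2-TZVP//B3LYP-D3(BJ)/def2-SVP in the gas phase. The remaining level returns a 70.8 kcal/mol reaction energy in electronic energy between the minima at the two ends of the path at ωB97M-V/def2-TZVP//B3LYP-D3(BJ)/def2-SVP in the gas phase.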